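`C[C@@:6]1(C2CC2)[O:4][O:2][O:1][CH2:5]1`

In this ozonide ring, C6 carries a methyl group and a cyclopropyl group, while its neighbour C5 is a methylene carbon with two hydrogens: `C[C@@:6]1(C2CC2)[O:4][O:2][O:1][CH2:5]1>>[O:1]=[CH2:5].C/[C:6](C1CC1)=[O+:4]\[O-:2]`. The step drawn here, read from left to right, is a cycloreversion of a primary ozonide to a carbonyl oxide and a carbonyl compound. The five-membered ring runs from C6 through O4, O2 and O1 to C5 and closes back onto C6, with three oxygens in a row and the two carbons joined to each other. Two ring bonds break: C6-C5 between the carbons and O2-O1 in the oxygen chain. The ring opens into two separate molecules. On the methylene side, O1-C5 rises to a double bond, giving formaldehyde. On the substituted side, C6-O4 rises to a double bond, where O4 now bears a positive charge and the end oxygen O2 a negative one. On geometries from B3LYP-D3(BJ)/def2-SVP throughout: electronic energies in the gas phase, with barriers from the reactant at its lowest located minimum. This step's barrier is 26.6 kcal/mol at M06-2X/def2-TZVP and 25.2 kcal/mol at ωB97M-V/def2-TZVP: it moves by -1.4 kcal/mol. That move has a median of -1.4 kcal/mol in its class (31 steps computed alike) and runs from -1.8 kcal/mol to -1.3 kcal/mol in eight of ten: this step lies inside that span. What carries over to a next step computed alike is the barrier at M06-2X/def2-TZVP plus the class's median, with an allowance of 0.4 kcal/mol, as an estimate of the barrier at ωB97M-V/def2-TZVP: of the steps counted, eight of ten or more bear that out. With nothing added this step's barriers at M06-2X/def2-TZVP and at ωB97M-V/def2-TZVP lie 1.4 kcal/mol apart; adding the median gives 25.2 kcal/mol and leaves 0.0 kcal/mol: within the allowance. The 31 steps counted include this step. ωB97M-V/def2-TZVP puts the barriers of this class too high, and here B3LYP-D3(BJ)/def2-SVP happens to be the better guide: in the gas phase it gives this step an electronic barrier of 15.5 kcal/mol above the reactant at its lowest located minimum.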